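Look at the reaction as drawn: `Cl[C:5]([CH:2]=[CH2:4])=[CH2:3].C/[CH:7]=[CH:8]/C=O>>C[C@@H:7]1[CH2:4][CH:2]=[C:5](Cl)[CH2:3][C@H:8]1C=O`. What sits on the reacting atoms? In the first molecule C5 carries the chlorine, and C3 and C4 are methylene ends. In the second, C7 carries a methyl group and C8 carries the formyl group. Now read the changes off the drawing. C4-C7 forms and C3-C8 forms. C2-C5 rises to a double bond, and C4-C2, C5-C3 and C7-C8 each drops to a single bond. The product is a ring of six atoms that keeps the chlorine on C5.

The step drawn here, read from left to right, is a Diels-Alder reaction.

What would the structures lead you to expect? The forecaster reasoned that the formyl group should activate the alkene, and that the chlorine should moderately deactivate the diene. The forecaster concluded that the pairing would be only moderately matched. The methyl group on C7 was expected to add to the barrier. For the energy of the whole step, the forecaster reasoned that turning two carbon-carbon pi bonds into sigma bonds should release a great deal of energy. The lost conjugation of the carbonyl with the alkene was expected to trim that slightly.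

Now to the calculation: unless something else is named, barriers are counted from the separated molecules and given in electronic energy, in the gas phase, at ωB97M-V/def2-TZVP//B3LYP-D3(BJ)/def2-SVP. Your starting number is a 19.6 kcal/mol barrier at ωB97M-V/def2-TZVP//B3LYP-D3(BJ)/def2-SVP in the gas phase, in electronic energy, above the separated molecules. The blind forecast of 23.5 kcal/mol for the barrier in electronic energy above the separated molecules at ωB97M-V/def2-TZVP//B3LYP-D3(BJ)/def2-SVP in the gas phase turned out 3.9 kcal/mol too high.

What happens when you leave the bare electronic energy? Zero-point energy brings you to a 21.7 kcal/mol barrier at ωB97M-V/def2-TZVP//B3LYP-D3(BJ)/def2-SVP in the gas phase, in electronic energy with zero-point energy, above the separated molecules. Enthalpy brings you to a 20.8 kcal/mol barrier at ωB97M-V/def2-TZVP//B3LYP-D3(BJ)/def2-SVP in the gas phase, in enthalpy, above the separated molecules.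

Next comes the quantity that enters the rate: the difference between the transition state and the starting point once heat and entropy are counted. Here you meet a 34.9 kcal/mol barrier at ωB97M-V/def2-TZVP//B3LYP-D3(BJ)/def2-SVP in the gas phase, in free energy (harmonic, 1 atm), above the separated molecules. The low modes can be handled differently, and that gives a 35.4 kcal/mol barrier at ωB97M-V/def2-TZVP//B3LYP-D3(BJ)/def2-SVP in the gas phase, in free energy (low modes after Grimme, 1 atm), above the separated molecules. Changing the standard state gives a 33.1 kcal/mol barrier at ωB97M-V/def2-TZVP//B3LYP-D3(BJ)/def2-SVP in the gas phase, in free energy (harmonic, 1 M), above the separated molecules. Apply both treatments and you have a 33.5 kcal/mol barrier at ωB97M-V/def2-TZVP//B3LYP-D3(BJ)/def2-SVP in the gas phase, in free energy (low modes after Grimme, 1 M), above the separated molecules.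

From where do you count? The complex of the two partners is a starting point of its own. From it you get a 21.4 kcal/mol barrier at ωB97M-V/def2-TZVP//B3LYP-D3(BJ)/def2-SVP in the gas phase, in electronic energy, above the complex of the two partners. The same zero also yields a 25.5 kcal/mol barrier at ωB97M-V/def2-TZVP//B3LYP-D3(BJ)/def2-SVP in the gas phase, in free energy (harmonic, 1 atm), above the complex of the two partners.

And where does the step lead? The step shows a reaction energy of -41.9 kcal/mol at ωB97M-V/def2-TZVP//B3LYP-D3(BJ)/def2-SVP in the gas phase, in electronic energy, between the minima at the two ends of the path. It also shows a reaction energy of -43.7 kcal/mol at ωB97M-V/def2-TZVP//B3LYP-D3(BJ)/def2-SVP in the gas phase, in electronic energy, between the separate, relaxed molecules of the two sides. The calculation adds a reaction energy of -38.5 kcal/mol at B3LYP-D3(BJ)/def2-SVP in the gas phase, in electronic energy, between the minima at the two ends of the path. On the energy of the step, the blind forecast of -37.0 kcal/mol for the reaction energy in electronic energy between the separate, relaxed molecules of the two sides at ωB97M-V/def2-TZVP//B3LYP-D3(BJ)/def2-SVP in the gas phase turned out 6.7 kcal/mol too high.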